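The bonds to be made and changed stand in the labelled reaction `N#CC[N:3]=[N+:2]=[N-:5].CC(C)O[CH:6]=[CH2:4]>>CC(C)O[C@@H:6]1[N:5]=[N:2][N:3](CC#N)[CH2:4]1`: N3-C4 forms, N5-C6 forms, N3-N2 drops to a single bond and C4-C6 drops to a single bond. Two bonds form and none breaks outright; N2-N5 is drawn as a double bond on both sides of the arrow. The first reactant, `N#CC[N:3]=[N+:2]=[N-:5]`, is an azide: a chain of three nitrogens, N3, N2 and N5, with a cyanomethyl group on N3. As drawn, N2 carries a formal positive charge and the terminal N5 a formal negative charge, and N3 is neutral. The second reactant, `[CH2:4]=[CH:6]OC(C)C`, is a vinyl ether: an isopropoxy group stands on C6, and C4 is the methylene end of the double bond. The azide offers its two outer atoms and the alkene its two carbons, so a three-atom unit adds across a two-atom unit and a ring closes. The labels fix the direction of that addition: the substituted N3 goes to the methylene end C4, and the terminal N5 goes to C6, the carbon that bears oxygen. Tracing the new connections round gives the product `CC(C)O[C@H:6]1[CH2:4][N:3](CC#N)[N:2]=[N:5]1`, a five-membered ring of N3, N2, N5, C6 and C4. In that ring N3 has three single bonds, to N2, to C4 and to the methylene carbon of the cyanomethyl group, and N2 and N5 stand joined by the double bond. N2 and N5 each carry three bonds counted by order, so the drawn product bears no formal charge. C6 has four different substituents, hydrogen, oxygen, N5 and C4, and the product is drawn with one defined configuration at this centre. Both new bonds form in the same step. Each number in a solvent rests on single points at the gas-phase geometries, in electronic energy at B3LYP-D3(BJ)/def2-SVP, and is set against the gas phase; the barrier is counted from the complex of the two partners; up to 0.5 kcal/mol counts as about the same. The calculation gives this step a barrier of 21.6 kcal/mol in the gas phase. At the saddle point the reacting atoms N3, N2, N5, C6 and C4 form a ring of five atoms. For acetonitrile, the conductor-like model lowers the barrier by 0.9 kcal/mol; SMD lowers it by 1.8 kcal/mol. The cyano group and the isopropoxy group remain intact through this step. For toluene, the conductor-like model lowers the barrier by 0.5 kcal/mol; SMD lowers it by 1.5 kcal/mol: the first counts as about the same as in the gas phase. In the conductor-like model the barrier comes out about the same in acetonitrile and in toluene: 0.4 kcal/mol apart. By charge is meant the IAO charge. The labelled atoms are the azide nitrogens N3, N2 and N5 and the alkene carbons C4 and C6, and at them N3-C4 and N5-C6 form and N3-N2 and C4-C6 each drop to a single bond. At the transition state the labelled atoms bear 0.33 e less charge, signs aside, than at the reactant end of the path. Of every 100 steps computed alike whose labelled atoms bear over 0.10 e less charge, signs aside, at the transition state, acetonitrile in the conductor-like model lowers the barrier in 31, leaves it about the same in 36 and raises it in 33: this step is one of the 31 with the lower barrier; in SMD acetonitrile lowers this step's barrier.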